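Which bonds change in the step `C[C:7]1=[C:2](c2ccco2)[C:4](=[O:10])[C:5](=[O:3])[O:9]1>>C[C:7]([C:2](c1ccco1)=[C:4]=[O:10])=[O:9].[C-:5]#[O+:3]`, and what barrier does it carry?

In the reactant `C[C:7]1=[C:2](c2ccco2)[C:4](=[O:10])[C:5](=[O:3])[O:9]1`, C7 bears a methyl group and C2 bears a furan ring, attached through the furan carbon next to the furan oxygen. C7 and C2 are linked by a double bond. C4, the neighbour of C2, is a ketone carbon with a double bond to O10. C5, the neighbour of C4, has a double bond to O3 and a single bond to O9, and O9 closes the ring through its single bond to C7. The reactant holds two five-membered rings: the furan substituent and the dione ring, whose atoms are C7, C2, C4, C5 and O9. None of these five atoms bears a hydrogen, and no bond of the furan ring stands among those that change. The products are `CC(=O)C(=C=O)c1ccco1` and `[C-]#[O+]`.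

As drawn, from left to right, this step is a loss of carbon monoxide from a furan-2,3-dione to an alpha-oxoketene.

Two bonds break, both at C5: O9-C5 breaks, and C5-C4 breaks in the same step. C5 and O3 form the carbon monoxide molecule, in which C5-O3 rises to a triple bond, with a formal negative charge on C5 and a formal positive charge on O3. O9 keeps C7 as its one partner, and O9-C7 rises to a double bond. C2-C7 drops to a single bond, and C4-C2 rises to a double bond. C4-O10 is drawn as a double bond on both sides of the arrow. The dione ring is gone: the organic product is an open chain in which C2 bears the furan ring, an acetyl group through C7, and the new ketene unit through C4.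

In this class one molecule passes through the saddle point; level, geometries and harmonic frequencies: B3LYP-D3(BJ)/def2-SVP; an ideal gas, 298.15 K, 1 atm; barriers count from the reactant at its lowest located minimum. From electronic to Gibbs free energy a barrier adds three changes: zero-point energy, thermal enthalpy, and entropy times minus the temperature. This reaction's barrier: 34.2 kcal/mol in electronic energy, 29.7 kcal/mol in free energy; the correction is -4.5 kcal/mol. By itself the entropy term is -2.2 kcal/mol: on one molecule's way to the saddle point, translation and nearly all rotation stay as they were. In the 313 reactions counted for this class the median correction is -4.0 kcal/mol, four in five from -4.5 kcal/mol to -3.2 kcal/mol; here it lies at the lower end of that range. Among these reactions a correction of -4.0 kcal/mol brought the electronic barrier to the one in free energy, within a margin of 0.8 kcal/mol, in at least four cases in five. Here: 30.2 kcal/mol with the median correction, 29.7 kcal/mol by the calculation: 0.5 kcal/mol apart, inside the margin.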